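Here is the step on our board: `[Pd:2](<-[P:5](C)(c1ccccc1)C)([Br:1])[CH2:3][CH2:6]c1c(Nc2ncnc3cc(ncc32)N)cccc1>>[PdH:2]<-1(<-[P:5](C)(c2ccccc2)C)(<-[CH:6](c2ccccc2Nc2ncnc3cc(N)ncc23)=[CH2:3]1)[Br:1]`. We begin at the amino group on the pyridine ring, cross the ring fusion into the pyrimidine ring, leave through the bridging amine nitrogen and enter the benzene ring. From the neighbouring ring carbon we step to C6, then to C3, and arrive at Pd2. At the start Pd2 holds dimethylphenylphosphine and bromide. In the drawing Pd2-H6 forms while C6-H6 breaks; C6 joins Pd2 as part of the bound alkene. The step is the loss of a beta hydrogen from a palladium alkyl to the metal. Though it is not drawn, at the start H6 and C6 are already held by Pd2, an agostic contact. The source of energies and coordinates is OrbMol v2, which is a neural network potential. On Pd2, C3 lies opposite P5 at the start and the former H6 opposite Br1 at the end; rearranged forms were left out.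

The forecaster had the structures, the kind of step and a remark on the starting form, and no number. It reasoned that H6 had largely reached Pd2 already, that no rotation or ligand loss was needed, and that what remained was a shift of H6 from C6 to the metal inside a tight ring, which pointed to a small barrier. It judged that weakly donating bromide left the site opposite it electron-hungry, favouring a strong contact and easy transfer, while C3 and P5, two strong donors facing each other, strained Pd2-C3 and encouraged the turn to a side-on alkene. It counted the benzylic position of C6 as further help, since the aryl ring could stabilise the developing alkene and weaken C6-H6, making the transfer somewhat early. It treated the heteroaryl group as bulky but remote from the metal, costing only a modest conformational penalty as the ring turned toward conjugation. Still, a well-formed agostic minimum was itself stabilised and a neutral palladium centre with bromide was not especially electrophilic, so it refused a barrier near zero. At the transition state it pictured an almost finished metal hydride and a well-stretched bond from C6 to H6.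

Now we turn to the calculation. OrbMol v2 approximates ωB97M-V/def2-TZVPD, and a small network taught at that level on like steps corrected its electronic energies. Zero-point energy is not part of the electronic energies, while a hydrogen moves in this step. The scale is gas-phase electronic energy, from the first minimum, unless said otherwise. We find a saddle point 4.6 kcal/mol above the start in electronic energy. The path began from one starting conformer. On the barrier in electronic energy the forecaster said 5.0 kcal/mol, which is 0.4 kcal/mol too high. End minus start is -0.5 kcal/mol in electronic energy, too little to call one the lower. Thermal terms stem from the uncorrected potential. On that footing we write down 2.6 kcal/mol as the free energy of activation at 298 K and one atmosphere (Grimme's treatment of low modes). The free energy of the step at 298 K comes to -2.2 kcal/mol.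

Where does H6 sit at the transition state? C6-H6 is 1.17 Å in the reactant form and 1.64 Å in the transition structure. The forecast of 1.50 Å for C6-H6 in the transition structure came out 0.14 Å too short. Pd2-H6 is 1.57 Å in the transition structure and 1.54 Å in the product form. The forecast of 1.61 Å for Pd2-H6 in the transition structure was 0.04 Å too long.

We finish by reading the rest of the frame around the metal. Pd2-C6 moves from 2.34 Å in the reactant form to 2.26 Å at the saddle point. In the reactant form Pd2-C3 is 2.00 Å, at the transition state 2.12 Å, in the product form 2.29 Å. C3-C6 comes to 1.41 Å at the saddle point, against 1.50 Å in the reactant form and 1.36 Å in the product form. Pd2-P5 moves from 2.38 Å in the reactant form to 2.30 Å in the transition state and to 2.24 Å in the product form. Pd2-Br1 moves from 2.45 Å through 2.49 Å in the transition structure to 2.54 Å.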